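Start at the reactant end of the path, before any bond has begun to change, and write the step down with its labels: `Fc1cccc(-c2cc[n:1][c:2]([N:4]=[N+:3]=[N-:9])c2)c1>>Fc1cccc(-c2cc[n:1]3[n:9][n:3][n:4][c:2]3c2)c1`. As drawn, from left to right, this step is an azide-tetrazole ring closure.

Left side, for my own later use. The reactant is a pyridine with two substituents. N1 is the ring nitrogen. C2, its neighbour in the ring, carries the azide group through N4. The chain runs N4, N3, N9, drawn with two double bonds, a positive formal charge on N3 and a negative formal charge on N9. N9 is the free end of the chain. The neighbours of C2 are N1, N4 and a ring carbon that carries hydrogen. N1 bears no substituent, and its other ring neighbour is also a carbon with hydrogen on it.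

The second substituent is a meta-fluorophenyl group. It stands on the ring carbon para to N1, and one ring carbon separates it from C2. It sits on neither reacting atom of the pyridine ring. The fluorine is on the outer ring, meta to the bond that joins the two rings.

Right side. Nothing leaves and nothing comes in, so reactant and product are isomers, and one molecule does all the work. The product has a five-membered ring fused to the six-membered pyridine ring, and no formal charges are drawn. Going round the new ring, the atoms are N1, N9, N3, N4 and C2. The two rings share N1 and C2. The meta-fluorophenyl group stays where it was.

Now the bonds, read off the two ends. N1-N9 forms, and this new bond closes the ring. It joins the free end of the azide chain to the ring nitrogen. No bond breaks as drawn. C2-N4 starts as a single bond to the chain and gains double-bond character. N3-N9 starts as the terminal bond of the chain and ends as a bond of the new ring. Every bond that changes lies among N1, C2, N4, N3 and N9.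

Energies are electronic, at B3LYP-D3(BJ)/def2-SVP in the gas phase, counted from the minimum at the reactant end of the path; how far a bond has come means the share made of its change in Wiberg bond order between the path's two ends. 20.6 kcal/mol is the barrier, +1.5 kcal/mol the reaction energy. At the saddle point N1-N9 measures 1.98 Å (bond order 0.45). 37%: so far the forming bond has come at the saddle point; over 382 steps of the class, computed alike, the median is 36%, and the middle eight tenths run from 23% to 39%: this step lies inside that span. These steps split at their median reaction energy, +0.9 kcal/mol: the half with the lower reaction energies has its saddle points at a median of 25%, the other half at 38%: in this class the bonds have come less far at the saddle points of the steps with the lower reaction energies; this step is of the half with the higher reaction energies. Three classes, computed alike and ordered by their median reaction energies, each with that median and, behind it, the median of how far the bonds have come at its saddle points: an addition of a singlet carbene to an alkyne (a cyclopropene forms), 45 steps: -66.8 kcal/mol, 26%; a Wolff rearrangement, 90 steps: -23.2 kcal/mol, 40%; this step's class, 382 steps: +0.9 kcal/mol, 36%. Within 13 points of the median of this step's class: there lie eight of ten or more of its steps, and so much a next step of the class has to allow for; less far the lower that next step's reaction energy. This step's reaction energy is better taken from ωB97M-V/def2-TZVP, which on the same geometries gives -4.1 kcal/mol. In electronic energy the step is therefore downhill, not uphill. At ωB97M-V/def2-TZVP the median reaction energy for this step's class would be about -5 kcal/mol in place of +0.9 kcal/mol, so over half of the steps counted for it are downhill, not uphill. At ωB97M-V/def2-TZVP the median reaction energy for the Wolff rearrangement would be about -33 kcal/mol in place of -23.2 kcal/mol.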